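The bonds that have to be made and broken can be read from the atom labels of `C1CC1[N+:6](=[CH2:5])[O-:2].C[CH:8]=[S:1]>>C[C@@H:8]1[O:2][N:6](C2CC2)[CH2:5][S:1]1`. The step drawn here, read from left to right, is a 1,3-dipolar cycloaddition of a nitrone to a thiocarbonyl group.

Which bonds are new? C5-S1 forms, joining the methylene carbon of the nitrone to the sulfur of the thiocarbonyl group. O2-C8 forms, joining the negatively charged oxygen of the nitrone to the thiocarbonyl carbon. Two bonds form, then, and neither stands in the reactants as drawn.

Which bonds give way? None breaks outright: every pair of atoms joined in the reactants is still joined in the product. C5-N6 drops to a single bond. S1-C8 drops to a single bond. N6 and O2 stay joined, and the line between them is drawn single on both sides; what the drawing does change there is the formal charges, plus on N6 and minus on O2 in the nitrone, with neither left in the product.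

What are the two molecules? The nitrone `C1CC1[N+:6](=[CH2:5])[O-:2]` has N6 at its centre, with three neighbours: C5 by a double bond, O2 by a single bond, and a cyclopropyl group. The other reactant, `C[CH:8]=[S:1]`, is thioacetaldehyde, with C8 joined to S1 by a double bond.

What stands at the reacting atoms? C5 is a methylene end, carrying two hydrogens and no other group. C8 carries a methyl group and one hydrogen. O2 and S1 are terminal atoms and carry no substituent at all. Of the four atoms that gain a new bond, C8 alone bears a carbon group. The cyclopropyl group stands next to two of them, on N6, which is bonded to both C5 and O2.

What comes out? The product `C[C@@H:8]1[O:2][N:6](C2CC2)[CH2:5][S:1]1` is a saturated ring, read round as C8, O2, N6, C5, S1 and back to C8. C8 now holds the methyl group, its hydrogen, O2 and S1, and is drawn with a defined configuration. N6 is neutral and keeps its cyclopropyl group. C5 is a methylene link between N6 and S1.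

And the shape on the way there? In the calculation the reacting atoms at the saddle point form a ring of five atoms, and the arrangement is exo.

Energies are electronic, at B3LYP-D3(BJ)/def2-SVP in the gas phase, counted from the complex of the two partners; how far a bond has come means the share made of its change in Wiberg bond order between the path's two ends. The step has a barrier of 2.5 kcal/mol and a reaction energy of -16.6 kcal/mol. At the saddle point C5-S1 measures 2.52 Å (bond order 0.32) and O2-C8 measures 2.02 Å (bond order 0.38).

On the mean the two forming bonds have come 33% of their way at the saddle point; the 32 steps of its class computed alike show a median of 34%, eight of ten between 28% and 39%: this step lies inside that span. These steps split at their median reaction energy, -15.2 kcal/mol: the more downhill half has its saddle points at a median of 32%, the other half at 37%: in this class the bonds have come less far at the saddle points of the more downhill steps; this step is of the more downhill half. Its class beside two others computed alike, in the order of their median reaction energies; each gives that median and the median of how far the bonds have come at the saddle points: 239 steps of the kind a loss of carbon dioxide from a dioxazolone to an isocyanate (the Lossen type): -46.1 kcal/mol, 45%; this step's own class, 32 steps: -15.2 kcal/mol, 34%; 85 steps of the kind a retro-hetero-Diels-Alder loss of sulfur dioxide from a sultine to a diene: +7.3 kcal/mol, 55%. A next step of this step's class has 6 points to allow for around the class's median: eight of ten or more of its steps keep within that; less far the more downhill that next step is.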